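Notes to self, start from the drawn atoms. In `C1CC1/[CH:1]=[S+:8]/[O-:6]` C1 carries a cyclopropyl ring and one hydrogen, and it is double-bonded to S8. S8 bears a formal plus charge and holds O6, which bears a formal minus charge, so C1, S8 and O6 make a chain of three atoms with both formal charges at the S8 and O6 positions. The cyclopropyl ring has three carbons, none of them labelled, and the ring carbon next to C1 carries one hydrogen. In `COC(=O)[C:2]#[C:3]C(F)(F)F` C2 and C3 are the two carbons of a triple bond, and neither carries a hydrogen. The carbonyl carbon of the methyl ester group stands next to C2. The carbon of the trifluoromethyl group stands next to C3.

The whole step as drawn: `C1CC1/[CH:1]=[S+:8]/[O-:6].COC(=O)[C:2]#[C:3]C(F)(F)F>>COC(=O)[C:2]1=[C:3](C(F)(F)F)[C@@H:1](C2CC2)[S:8][O:6]1`.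

Reading across the arrow, C1 is now bonded to C3, and O6 is now bonded to C2. So the ester-bearing alkyne carbon takes the oxygen, and the trifluoromethyl-bearing alkyne carbon takes the cyclopropyl-bearing carbon. Two bonds form in this step, C1-C3 and O6-C2. C1-S8 drops to a single bond. C3-C2, triple in the alkyne, is a double bond in the product. O6-S8 is drawn as a single bond on both sides. The product is a ring of five atoms, running C2, C3, C1, S8, O6 and back to C2, and it is drawn with no formal charges. C1 is a stereocentre there, with its hydrogen, the cyclopropyl ring, C3 and S8 around it. The ester group stays on C2 and the trifluoromethyl group stays on C3, on the two ends of the ring double bond. At the saddle point the reacting atoms form a ring of five atoms.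

Each number in a solvent rests on single points at the gas-phase geometries, in electronic energy at B3LYP-D3(BJ)/def2-SVP, and is set against the gas phase; the barrier is counted from the complex of the two partners; up to 0.5 kcal/mol counts as about the same. For this step the calculation finds a barrier of 15.2 kcal/mol in the gas phase. Acetonitrile lowers the barrier by 1.5 kcal/mol in the conductor-like model and lowers it by 1.8 kcal/mol in SMD. Toluene lowers the barrier by 0.8 kcal/mol in the conductor-like model and lowers it by 1.2 kcal/mol in SMD. Acetonitrile leaves the barrier 0.7 kcal/mol below where toluene leaves it, both in the conductor-like model. By charge is meant the IAO charge. The labelled atoms are C1, the cyclopropyl-bearing carbon, S8 and O6 of the same molecule, and C2 and C3, the alkyne carbons bearing the ester and trifluoromethyl groups; at them C1-C3 and O6-C2 form, C1-S8 drops to a single bond, and C3-C2 goes from triple to double as drawn. At the transition state the labelled atoms bear 0.29 e less charge, signs aside, than at the reactant end of the path. In every 100 steps computed alike whose labelled atoms bear over 0.10 e less charge, signs aside, at the transition state, acetonitrile in the conductor-like model lowers the barrier in 31, raises it in 33 and leaves it about the same in 36: this step belongs to the 31 with the lower barrier; in SMD acetonitrile lowers this step's barrier.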